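Look at the step as drawn, `[CH2:4]=[N+:1]=[N-:2].c1ccc([C:6]#[CH:7])nc1>>c1ccc([C:6]2=[CH:7][N:2]=[N:1][CH2:4]2)nc1`. Which bonds have to be made, and which broken? Two bonds form, C4-C6 and N2-C7. Nothing is cut through: C4-N1 drops to a single bond, and the triple bond C6-C7 drops to a double bond. What stays as it is? C4 keeps its two hydrogens, C7 keeps its one, and the pyridine ring stays on C6. In the product, C4, C6, C7, N2 and N1 make up a ring of five atoms.

The step drawn here, read from left to right, is a 1,3-dipolar cycloaddition of a diazo compound to an alkyne.

Now, where do the structures come from? The saddle point and the minima on both sides were optimised at B3LYP-D3(BJ)/def2-SVP in gas phase. At the saddle point the reacting atoms form a ring of five atoms. Every other level you meet here is a single point on those same structures.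

So you have two open questions. How high is the barrier, and what does its number read at each level? And what is the reaction energy at each of them?

Energies are given in electronic energy at B3LYP-D3(BJ)/def2-SVP in the gas phase and a barrier is counted from the separated molecules, unless something else is named. Start with the level of the geometry. The calculation gives a barrier of 9.1 kcal/mol in electronic energy above the separated molecules at B3LYP-D3(BJ)/def2-SVP in the gas phase. For the whole step, you get a reaction energy that comes to -58.8 kcal/mol in electronic energy between the separate, relaxed molecules of the two sides at B3LYP-D3(BJ)/def2-SVP in the gas phase.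

Keep every structure and change the level: what does B3LYP/6-31G(d) say? The step now carries a barrier of 13.5 kcal/mol in electronic energy above the separated molecules at B3LYP/6-31G(d)//B3LYP-D3(BJ)/def2-SVP in the gas phase. Between the two sides of the reaction you find a reaction energy that comes to -57.8 kcal/mol in electronic energy between the separate, relaxed molecules of the two sides at B3LYP/6-31G(d)//B3LYP-D3(BJ)/def2-SVP in the gas phase. How large is the shift? In electronic energy in the gas phase, the change from B3LYP-D3(BJ)/def2-SVP to B3LYP/6-31G(d)//B3LYP-D3(BJ)/def2-SVP raises the barrier, counted from the separated molecules, by 4.4 kcal/mol.

Now take M06-2X/6-31G(d) on the same structures. Here the step carries a barrier of 10.5 kcal/mol in electronic energy above the separated molecules at M06-2X/6-31G(d)//B3LYP-D3(BJ)/def2-SVP in the gas phase. The two sides of the reaction stand at a reaction energy that comes to -64.2 kcal/mol in electronic energy between the separate, relaxed molecules of the two sides at M06-2X/6-31G(d)//B3LYP-D3(BJ)/def2-SVP in the gas phase. And the shift this time? In electronic energy in the gas phase, the change from B3LYP-D3(BJ)/def2-SVP to M06-2X/6-31G(d)//B3LYP-D3(BJ)/def2-SVP raises the barrier, counted from the separated molecules, by 1.4 kcal/mol.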